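Which bonds change when this four-membered ring opens, and what sits at the atoms involved?

Start with the groups in `C[C:8]1=[CH:3][C:9](=O)[C@H:4]1c1ccco1>>C/[C:8]([CH:3]=[C:9]=O)=[CH:4]\c1ccco1`: a methyl group sits on C8, a furan ring on C4, joined through the furan carbon next to its oxygen, and an oxygen on C9, while C3 and C4 each carry one hydrogen. As drawn, from left to right, this step is an electrocyclic ring opening of a cyclobutenone to a vinylketene.

The molecule on the left is a cyclobutenone whose ring runs C8, C3, C9, C4 and back to C8; C9 is its carbonyl carbon, and C4, with its hydrogen, its furan ring and its two ring neighbours, is a stereocentre as drawn. The four-membered ring is gone from the molecule on the right: it is a vinylketene, an open chain from C9 through C3 and C8 to C4, with the oxygen at one end and the furan ring at the other. The C9-C4 bond breaks, and no bond joins a new pair of atoms. C9-C3 rises to a double bond, beside the carbon-oxygen double bond at C9. C8-C4 rises to a double bond, and C3-C8 drops to a single bond.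

Only the level of the energy changes: the geometries are those of B3LYP-D3(BJ)/def2-SVP; the energies are electronic, in the gas phase; reaction energies are differences between the minima at the two ends of the path. From B3LYP-D3(BJ)/def2-SVP to ωB97M-V/def2-TZVP this step's reaction energy goes from -4.2 kcal/mol to 0.2 kcal/mol, a shift of +4.4 kcal/mol; the reaction energy's sign turns between the two levels. Over 127 counted steps of this class, the shift has a median of +3.3 kcal/mol, eight of ten from +1.9 kcal/mol to +5.0 kcal/mol; among those counted, this step lies inside that span. For a further step in this class, the reaction energy at ωB97M-V/def2-TZVP is estimated as the one at B3LYP-D3(BJ)/def2-SVP plus 3.3 kcal/mol, with a margin of 1.7 kcal/mol, as far as that span reaches from the median; the margin is on the shift between the two levels alone, not on how accurate either level is. This step by the rule: -4.2 kcal/mol plus 3.3 kcal/mol comes to -0.9 kcal/mol; at ωB97M-V/def2-TZVP the calculation gives 0.2 kcal/mol, 1.1 kcal/mol away, inside the margin.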